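`C[N+:9]([B-:7](F)(F)[CH2:6][C:3](c1cccc(Cl)c1)=[CH2:5])=[CH2:8]`

The bonds on our board are C5-C8 and C6-B7, and the step as we draw it is `C[N+:9]([B-:7](F)(F)[CH2:6][C:3](c1cccc(Cl)c1)=[CH2:5])=[CH2:8]>>C[N:9]([B:7](F)F)[CH2:8][CH2:5][C:3](c1cccc(Cl)c1)=[CH2:6]`. C5-C8 is the new bond and C6-B7 is lost. As drawn, from left to right, this step is a transfer of the allyl group from boron to the imine carbon within the adduct of an allylborane with an imine, over a ring of six, giving an aminoborane.

Let us stay with the drawing for a moment and look around the reacting atoms. C3 carries the chlorophenyl ring and holds the double bond to the methylene end C5, while C6 links C3 to B7. B7 carries two fluorines and is bonded to N9, which has a methyl group and the double bond to C8. B7 bears the negative formal charge and N9 the positive one. In the drawn product, C3-C6 rises to a double bond, while C5-C3 and N9-C8 each drop to a single bond.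

That leaves us with questions. How long are the two key bonds at the saddle point? Which of them has travelled further there? Does the path pass through an intermediate?

The optimised saddle point is a chair over a ring of six atoms, with 2.10 Å for C5-C8 and 1.76 Å for C6-B7 at the transition state. For scale, C6-B7 starts from C6-B7 measuring 1.64 Å at the reactant end of the path, and C5-C8 ends at C5-C8 measuring 1.54 Å at the product end of the path.

Now we turn to how far each bond has come, and the charges are IAO charges and the bond orders are of Wiberg's kind, in the IAO basis, at B3LYP-D3(BJ)/def2-SVP. C5-C8 has covered 41% of the way to its product bond order at the transition state, and C6-B7 has covered 22% of the way to its product bond order. At the transition state, C6-B7 is less advanced than C5-C8. The two forming and breaking bonds have made 32% of their change in bond order on average at the transition state, and this is an early transition state. Along the path C5-C8 changes before C6-B7, and along the path the bonds change in one stage.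

What about the link between boron and nitrogen, drawn single on both sides? The saddle point has a B7-N9 bond order of 0.83 at the transition state.

How high is the climb to this point? Here the level is ωB97M-V/def2-TZVP//B3LYP-D3(BJ)/def2-SVP in the gas phase, energies are told in electronic energy and a barrier is measured from the minimum at the reactant end of the path, save where something else is named. The calculation gives a barrier that comes to 7.1 kcal/mol above the minimum at the reactant end of the path, in electronic energy at ωB97M-V/def2-TZVP//B3LYP-D3(BJ)/def2-SVP in the gas phase.

Where does the step end? The path closes with a reaction energy of -25.0 kcal/mol between the minima at the two ends of the path, in electronic energy at ωB97M-V/def2-TZVP//B3LYP-D3(BJ)/def2-SVP in the gas phase.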